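In `Cl[C:3]([CH:9]=[C:1]=[O:10])=[O:2].CS(=O)(=O)/[N:5]=[CH:6]/C>>CS(=O)(=O)[N:5]1[C:1](=[O:10])[CH:9]=[C:3](Cl)[O:2][C@@H:6]1C` two bonds have to be made, O2-C6 and C1-N5, and none has to be broken outright. Everything else is a change of bond order along the atoms between them. The reactant on the left is a ketene: C1 is double-bonded to O10 and to C9, and C9, which carries one hydrogen, is singly bonded to C3. C3 is the carbon of an acid chloride, with chlorine on it and a double bond to O2. The other reactant is an imine, with N5 double-bonded to C6; N5 carries the methanesulfonyl group, and C6 carries a methyl group and a hydrogen. Read along its atoms, the ketene presents a chain of four, O2, C3, C9 and C1, and the imine presents a unit of two, C6 and N5. Joining the ends of the chain to the ends of that unit, O2 to C6 and C1 to N5, closes a ring. The product as drawn contains a six-membered ring. Its members in sequence are N5, C1, C9, C3, O2 and C6. In the same step O2-C3 drops to a single bond and C3-C9 rises to a double bond, which now joins C9 to the chlorine-bearing C3. The chlorine stays on C3 and the methanesulfonyl group stays on N5. C6 now bears O2, N5, the methyl group and the hydrogen, and the product is drawn with a defined configuration at that carbon. The drawn equation names the bonds that differ between its two sides, and the sequence of their changes along the path lies outside this account. The question for this one saddle point is how high its barrier stands.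

Energies are electronic, at B3LYP-D3(BJ)/def2-SVP; the barrier is counted from the complex of the two partners; each number in a solvent rests on single points at the gas-phase geometries and is set against the gas phase; 0.5 kcal/mol or less counts as about the same. For this step the calculation gives a barrier of 5.0 kcal/mol in the gas phase. In acetonitrile the conductor-like model lowers the barrier by 2.5 kcal/mol and SMD lowers it by 3.4 kcal/mol. In toluene the conductor-like model lowers the barrier by 1.3 kcal/mol and SMD lowers it by 1.9 kcal/mol. Acetonitrile leaves the barrier 1.2 kcal/mol below where toluene leaves it, both in the conductor-like model. Charges are IAO charges. The labelled atoms are C1, C9, C3, O2 and O10 of the ketene and N5 and C6 of the imine; at them O2-C6 and C1-N5 form, C3-C9 rises to a double bond, O2-C3, C9-C1 and C6-N5 drop to single bonds, and O10-C1 is drawn double on both sides. Signs aside, the labelled atoms bear about as much charge at the transition state as at the reactant end of the path. Take 100 steps computed alike whose labelled atoms bear about as much charge, signs aside, at the transition state: acetonitrile in the conductor-like model lowers the barrier in 55 of them, leaves it about the same in 33 and raises it in 12; this step is among the 55 with the lower barrier; in SMD acetonitrile lowers this step's barrier.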